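In `C[C:1]1(C)[C:6](=O)[CH:7]=[C:9]1C(F)F>>C[C:1](C)=[C:9](C(F)F)[CH:7]=[C:6]=O`, the reactant carries two methyl groups on C1, a difluoromethyl group on C9, a carbonyl oxygen on C6 and one hydrogen on C7. The step drawn here, read from left to right, is an electrocyclic ring opening of a cyclobutenone to a vinylketene. The reactant has a four-membered ring, and going round it the carbons run C1, C6, C7, C9, with C9 closing back onto C1. C7 and C9 share the drawn carbon-carbon double bond, and C6 is the carbonyl carbon, bonded in the ring to C1 and C7. One bond breaks: C6-C1, the link between the carbonyl carbon and the carbon bearing the two methyl groups. C6-C7 rises to a double bond, which leaves C6 double-bonded to both C7 and its oxygen, the ketene end of the product. C7-C9 drops to a single bond. C9-C1 rises to a double bond, with the two methyl groups at its C1 end and the difluoromethyl group and C7 at its C9 end. The product is an open chain, C1, C9, C7, C6, with the oxygen on C6 as its terminal atom.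

The level is B3LYP-D3(BJ)/def2-SVP throughout, and the kind of energy is electronic; barriers are heights above the reactant at its lowest located minimum; the geometries are those optimised in the gas phase, and a solvent model enters by single-point energies on them. For this step the calculation gives a barrier of 28.3 kcal/mol in the gas phase and of 28.9 kcal/mol in a conductor-like polarizable continuum model of toluene; the shift with the change of medium is +0.6 kcal/mol. Among the steps counted for the class, 919 in all, the shifts centre on a median of +0.8 kcal/mol, with eight of ten inside +0.3 kcal/mol to +1.1 kcal/mol; this step is one of the counted; it lies within that span. Should a further step of the class come up, the barrier in the gas phase plus 0.8 kcal/mol serves as the estimate of the one in the conductor-like model of toluene, plus or minus 0.5 kcal/mol (so far does the span reach from its median); no error of a continuum model is in that margin, only the spread of the shift; more than half of the median shift is margin here (0.5 kcal/mol of 0.8 kcal/mol): the direction carries to a further step, the size much less so. For the step at hand, 28.3 kcal/mol plus 0.8 kcal/mol gives 29.1 kcal/mol; the calculation in the conductor-like model of toluene gives 28.9 kcal/mol; the gap, 0.2 kcal/mol, lies inside the margin; had nothing been added, 0.6 kcal/mol would lie between the two.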